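What sits on or next to the reacting atoms in `CO[c:3]1o[cH:5][cH:8][cH:7]1.c1cc(C[CH:6]=[O:2])ccn1>>CO[C@@:3]12O[C@@H:5]([CH:8]=[CH:7]1)[C@H:6](Cc1ccncc1)[O:2]2`? C3 carries the methoxy group and is bonded to the ring oxygen and to C7. C5 stands on the other side of that oxygen, carries a hydrogen and is bonded to C8. C6 is the aldehyde carbon, double-bonded to O2 and joined through a methylene group to a pyridine ring.

What must change? Two bonds form, C5-C6 and C3-O2. C6-O2 drops to a single bond. C8-C7 rises to a double bond, while C5-C8 and C7-C3 each drop to a single bond. The step drawn here, read from left to right, is a hetero-Diels-Alder reaction of a diene with a heterodienophile. The transition state is exo, and its reacting atoms form a ring of six atoms.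

What height should one look for from the structures alone? The forecaster reasoned that the furan ring would have to give up its aromatic stabilization. It argued that the carbonyl group would make a reluctant partner, with a strong pi bond and poorer overlap. The forecaster concluded that the barrier would stand above that of a normal diene with an alkene.

And the balance of the reaction? The forecaster reasoned that turning two pi bonds into two sigma bonds should release energy. It expected the lost ring stabilization and the bicyclic skeleton to take back a part of that gain. It thought the oxygens meeting at C3 should help somewhat. One would expect a reaction ending downhill in electronic energy.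

What exactly is being counted, though? Unless the sentence names something else, read every energy as electronic energy at ωB97M-V/def2-TZVP on geometries from B3LYP-D3(BJ)/def2-SVP in the gas phase and every barrier as measured from the separated molecules. How high, then, is the saddle point? The calculation gives a 13.0 kcal/mol barrier at ωB97M-V/def2-TZVP//B3LYP-D3(BJ)/def2-SVP in the gas phase, in electronic energy, above the separated molecules. On the height of the climb: the blind forecast of 27.0 kcal/mol for the barrier in electronic energy above the separated molecules at ωB97M-V/def2-TZVP//B3LYP-D3(BJ)/def2-SVP in the gas phase lies 14.0 kcal/mol over the calculated value.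

Is that bare figure the whole answer? Zero-point energy is the vibrational energy that a molecule keeps even at absolute zero. Once it is counted, the saddle point carries a 15.0 kcal/mol barrier at ωB97M-V/def2-TZVP//B3LYP-D3(BJ)/def2-SVP in the gas phase, in electronic energy with zero-point energy, above the separated molecules. What does enthalpy say? The same saddle point carries a 14.2 kcal/mol barrier at ωB97M-V/def2-TZVP//B3LYP-D3(BJ)/def2-SVP in the gas phase, in enthalpy, above the separated molecules.

Free energy asks for two further choices: the treatment of low modes and the standard state. The harmonic treatment yields a 29.2 kcal/mol barrier at ωB97M-V/def2-TZVP//B3LYP-D3(BJ)/def2-SVP in the gas phase, in free energy (harmonic, 1 atm), above the separated molecules. The treatment of the low modes after Grimme yields a 29.7 kcal/mol barrier at ωB97M-V/def2-TZVP//B3LYP-D3(BJ)/def2-SVP in the gas phase, in free energy (low modes after Grimme, 1 atm), above the separated molecules. A change of standard state gives a 27.3 kcal/mol barrier at ωB97M-V/def2-TZVP//B3LYP-D3(BJ)/def2-SVP in the gas phase, in free energy (harmonic, 1 M), above the separated molecules and a 27.8 kcal/mol barrier at ωB97M-V/def2-TZVP//B3LYP-D3(BJ)/def2-SVP in the gas phase, in free energy (low modes after Grimme, 1 M), above the separated molecules.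

Where does the step lead? The path ends with a reaction energy of -1.4 kcal/mol at ωB97M-V/def2-TZVP//B3LYP-D3(BJ)/def2-SVP in the gas phase, in electronic energy, between the minima at the two ends of the path. The same path carries a reaction energy of 5.6 kcal/mol at B3LYP-D3(BJ)/def2-SVP in the gas phase, in electronic energy, between the minima at the two ends of the path. The overall step has a reaction energy of -8.5 kcal/mol at ωB97M-V/def2-TZVP//B3LYP-D3(BJ)/def2-SVP in the gas phase, in electronic energy, between the separate, relaxed molecules of the two sides. The blind forecast of -8.0 kcal/mol for the reaction energy in electronic energy between the separate, relaxed molecules of the two sides at ωB97M-V/def2-TZVP//B3LYP-D3(BJ)/def2-SVP in the gas phase lies 0.5 kcal/mol over the calculated value and counts as a hit.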